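Which bonds have to be made and broken in `CO[C:9]([O:7][CH2:5][C:2](c1ccc(C(F)(F)F)cc1)=[CH2:8])=[S:6]>>CO[C:9](=[O:7])[S:6][CH2:8][C:2](c1ccc(C(F)(F)F)cc1)=[CH2:5]`, and what does each molecule look like, atom by atom?

S6-C8 has to be made, and O7-C5 has to be broken. The step drawn here, read from left to right, is a [3,3] rearrangement of an O-allylic thiono compound to the S-allylic thiolo compound, drawn as one step.

Start with the molecule on the left. C9 bears a methoxy group, a double bond to S6 and a single bond to O7. O7 links C9 to the methylene carbon C5. C5 is bonded to C2, and C2 carries a double bond to the terminal methylene carbon C8. C2 bears no hydrogen: its third partner is a benzene ring, and that ring has the trifluoromethyl group para to C2. The atoms S6, C9, O7, C5, C2 and C8 make a chain of six, and the new bond joins its two ends.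

Now take the molecule on the right, an isomer of the first. S6 is bonded to both C9 and C8, while O7 is bonded to C9 alone. S6-C9 drops to a single bond, and C9-O7 rises to a double bond. C9 therefore bears the methoxy group, a carbonyl oxygen and a sulfur. At the other end of the chain, C2-C8 drops to a single bond, and C5-C2 rises to a double bond. C8 is a methylene carbon between S6 and C2, and C5 is the terminal methylene carbon. Neither molecule carries a formal charge.

Both levels are run on one set of geometries, from B3LYP-D3(BJ)/def2-SVP; reaction energies are differences between the reactant and the product, each at its lowest located minimum; the energies are electronic, in the gas phase. This step's reaction energy is -16.8 kcal/mol at B3LYP-D3(BJ)/def2-SVP and -18.1 kcal/mol at B3LYP-D3(BJ)/def2-TZVP: the reaction energy shifts by -1.3 kcal/mol. For this class (367 counted steps), shifts run from -2.7 kcal/mol to -1.8 kcal/mol in eight cases of ten, with a median of -2.3 kcal/mol; this step is among those counted and lies over that span. For a further step of this class, the estimate of the reaction energy at B3LYP-D3(BJ)/def2-TZVP is the value at B3LYP-D3(BJ)/def2-SVP less 2.3 kcal/mol, allowing 0.5 kcal/mol, that span's farthest reach from its median; the margin tells how well the one level can stand in for the other in this class, not how accurate either is. This step by the rule: -16.8 kcal/mol less 2.3 kcal/mol comes to -19.1 kcal/mol; at B3LYP-D3(BJ)/def2-TZVP the calculation gives -18.1 kcal/mol, a gap of 1.0 kcal/mol, outside the margin; without the median shift the two values lie 1.3 kcal/mol apart.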